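The forecaster could see the drawn reaction, `[OH-:7].CC(C)[N+:4](C)(C)[CH3:1]>>[OH:7][CH3:1].CC(C)[N:4](C)C`, along with the bonds that change, and it could see no energy, no length and no charge. The step drawn here, read from left to right, is a bimolecular nucleophilic substitution at an onium salt by an anion. Partner A is `[OH-:7]`, which bears O7, and partner B is `CC(C)[N+:4](C)(C)[CH3:1]`, which bears C1 and N4.

What can be read off the drawing? O7 carries the negative charge of the hydroxide ion. C1 is a methyl carbon on N4, and N4 also carries two further methyl groups and an isopropyl group, with the positive charge formally on nitrogen. The bond O7-C1 forms and the bond C1-N4 breaks, so two ions on the left become two neutral molecules on the right, methanol and a tertiary amine. What the drawing cannot tell is how high the climb is, how long the two bonds are at the saddle point, and where that point sits between the two ends of the path.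

The forecaster reasoned that bare hydroxide would remain a very strong nucleophile. It reasoned, mistakenly, that the departing neutral amine would be an excellent leaving group, when a trialkylamine is only a modest one. It judged the methyl carbon to be the least hindered kind of site for attack. The forecaster inferred a figure for the barrier from these three features. The forecaster reasoned that the loss of both charges would drive the step strongly downhill. It argued that such a step should have a transition state resembling the reactants. The carbon-nitrogen bond should then be moderately stretched, and the oxygen-carbon bond should still be long. The forecaster inferred a distance for each of the two bonds from this picture. The forecaster concluded that the transition state would be early.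

The first thing to be known is the height of the climb from the complex. Unless something else is named, barriers are counted from the complex of the two partners and given in electronic energy, in a conductor-like polarizable continuum model of acetonitrile, at ωB97M-V/def2-TZVP//B3LYP-D3(BJ)/ma-def2-SVP (with p functions on hydrogen); the geometries were optimised in that medium too. The calculation gives a barrier that comes to 25.1 kcal/mol above the complex of the two partners, in electronic energy at ωB97M-V/def2-TZVP//B3LYP-D3(BJ)/ma-def2-SVP (with p functions on hydrogen) in a conductor-like polarizable continuum model of acetonitrile. The blind forecast of 14.0 kcal/mol for the barrier in electronic energy above the complex of the two partners at ωB97M-V/def2-TZVP//B3LYP-D3(BJ)/ma-def2-SVP (with p functions on hydrogen) in a conductor-like polarizable continuum model of acetonitrile proved 11.1 kcal/mol too low.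

A barrier is one number, and the two ends of the path are another matter: what separates them? Across the whole path the computed step has a reaction energy of -17.8 kcal/mol between the minima at the two ends of the path, in electronic energy at ωB97M-V/def2-TZVP//B3LYP-D3(BJ)/ma-def2-SVP (with p functions on hydrogen) in a conductor-like polarizable continuum model of acetonitrile. Is there a stop along the way? The path runs in one stage. The saddle point carries a single imaginary frequency of 613i cm-1. What moves in that mode? Of the stretching of the two forming and breaking bonds in the imaginary mode, O7-C1 makes up 51%.

Distances come next, and each needs a reference point to mean anything. The bond that must break opens with a C1-N4 distance of 1.50 Å at the reactant end of the path, and the optimised saddle point has a C1-N4 distance of 1.96 Å at the transition state. The forecast of 1.95 Å for C1-N4 proved 0.01 Å too short, which counts as a hit. The bond being made needs its finished length as a yardstick. The new bond has an O7-C1 distance of 1.42 Å at the product end of the path, and the saddle point has an O7-C1 distance of 2.04 Å at the transition state. As for the oxygen side, the forecast of 2.20 Å for O7-C1 proved 0.16 Å too long.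

Distances say where the atoms are, so what do the electrons do? Which way does charge flow between the partners? The gap from the HOMO of partner B to the LUMO of partner A at B3LYP-D3(BJ)/ma-def2-SVP (with p functions on hydrogen), 12.1 eV, is larger than the gap from the HOMO of partner A to the LUMO of partner B at B3LYP-D3(BJ)/ma-def2-SVP (with p functions on hydrogen), 5.7 eV. Does charge move that way at the saddle point, and how is it counted? Charges are IAO charges and bond orders are Wiberg bond orders in the IAO basis, at B3LYP-D3(BJ)/ma-def2-SVP (with p functions on hydrogen). In those terms, partner A has given up 0.30 e of charge at the transition state, and partner B has taken up 0.30 e of charge at the transition state. On the attacking atom, the calculation has O7 with a charge of -1.20 e at the reactant end of the path and O7 with a charge of -1.01 e at the transition state. Nitrogen, for its part, shows N4 with a charge of 0.07 e at the reactant end of the path and N4 with a charge of -0.08 e at the transition state.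

One question is left: where does the saddle point sit between the two ends of the path? Bond orders answer that. The saddle point has an O7-C1 bond order of 0.40 beside a C1-N4 bond order of 0.49. The two forming and breaking bonds have made 44% of their change in bond order on average. On the position of the saddle point, the blind forecast that the transition state would be early does not hold: the transition state is central.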